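Bonds that change in `O=[S:1]1(=O)[CH2:4][C:8](Cl)=[C:3](OC(F)(F)F)[CH2:7]1>>O=[S:1]=O.FC(F)(F)O[C:3]([C:8](Cl)=[CH2:4])=[CH2:7]`: C4-S1 and C7-S1 break, C4-C8 rises to a double bond, C3-C7 rises to a double bond, and C8-C3 drops to a single bond.

Reading the left side: S1 sits in a five-membered ring with C4, C8, C3 and C7, and it carries two oxygens besides its two ring bonds. C4 and C7 are the methylene carbons bonded to S1. The ring's double bond joins C8 and C3, with the chlorine on C8 and the trifluoromethoxy group on C3. Reading the right side: S1 leaves with both of its oxygens as sulfur dioxide, and the four carbons stay behind as an open chain running C4, C8, C3, C7, with C4 and C7 as methylene ends. The chlorine is still on C8, and the trifluoromethoxy group is still on C3. Both broken bonds end at S1, and no new bond between separate atoms appears on the list: the three carbon-carbon changes are changes of order.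

The step drawn here, read from left to right, is a cheletropic loss of sulfur dioxide from a 3-sulfolene to a diene.

The saddle point and the minima on both sides were optimised at B3LYP-D3(BJ)/def2-SVP. Everything at B3LYP/def2-SVP and at PBE0-D3(BJ)/def2-TZVP is a single point on those geometries. So, for my later self: how far does the barrier for this one saddle point differ from level to level, and in which direction?

Convention for these notes: what follows is electronic energy at B3LYP-D3(BJ)/def2-SVP in the gas phase wherever nothing else is named, with each barrier counted from the reactant at its lowest located minimum.

Shift to note down now: in electronic energy in the gas phase, the change from B3LYP-D3(BJ)/def2-SVP to B3LYP/def2-SVP//B3LYP-D3(BJ)/def2-SVP moves the barrier, counted from the reactant at its lowest located minimum, by 0.1 kcal/mol, which counts as about the same.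

The next shift on my list: in electronic energy in the gas phase, the change from B3LYP-D3(BJ)/def2-SVP to PBE0-D3(BJ)/def2-TZVP//B3LYP-D3(BJ)/def2-SVP raises the barrier, counted from the reactant at its lowest located minimum, by 13.6 kcal/mol.

Now the barriers themselves, in the same order. On the geometries optimised at B3LYP-D3(BJ)/def2-SVP, the saddle point's and those of the minima on both sides, the barrier in electronic energy above the reactant at its lowest located minimum in the gas phase comes to 20.0 kcal/mol at B3LYP-D3(BJ)/def2-SVP, 19.8 kcal/mol at B3LYP/def2-SVP and 33.6 kcal/mol at PBE0-D3(BJ)/def2-TZVP.

And the two sides of the step as separate molecules: what sign does the reaction energy take at each level, and how large is it?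

For the ring on one side and sulfur dioxide and the open diene on the other, the calculation has a 3.0 kcal/mol reaction energy in electronic energy between the separate, relaxed molecules of the two sides at B3LYP-D3(BJ)/def2-SVP in the gas phase. Next in my notes comes a -3.3 kcal/mol reaction energy in electronic energy between the separate, relaxed molecules of the two sides at B3LYP/def2-SVP//B3LYP-D3(BJ)/def2-SVP in the gas phase. The entry that closes the list is a 22.2 kcal/mol reaction energy in electronic energy between the separate, relaxed molecules of the two sides at PBE0-D3(BJ)/def2-TZVP//B3LYP-D3(BJ)/def2-SVP in the gas phase. Outside that comparison, for steps of this kind the more reliable ωB97M-V/def2-TZVP puts the reaction energy about 7 kcal/mol lower than PBE0-D3(BJ)/def2-TZVP does, which would make it about +15 kcal/mol for this step. ωB97M-V/def2-TZVP also gives this step a barrier of 34.3 kcal/mol.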